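The forecaster could see the drawn structures and the bonds that change, and it could see no number of the calculation. Everything it could say had to come from the atoms and groups alone, so the same drawing is the place to start here. The step as drawn is `C/[N:5]=[N+:8](\C)[N-:3]C(=O)C(F)(F)F.C[C:7]([N+](=O)[O-])=[CH2:1]>>C[N:5]1[N:8](C)[N:3](C(=O)C(F)(F)F)[CH2:1][C@@:7]1(C)[N+](=O)[O-]`. As drawn, from left to right, this step is a 1,3-dipolar cycloaddition of an azimine to an alkene. Partner A is `C/[N:5]=[N+:8](\C)[N-:3]C(=O)C(F)(F)F`, which bears N3, N5 and N8, and partner B is `[CH2:1]=[C:7](C)[N+](=O)[O-]`, which bears C1 and C7. N3 carries the trifluoroacetyl group, N5 and N8 each carry a methyl group, C7 carries a methyl group and the nitro group, and C1 is the methylene end of the double bond. Two bonds form, N5-C7 and N3-C1. The drawn product holds a five-membered ring.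

What has to be known about the two new bonds? A forecaster needs some idea of which atoms attract each other. The forecaster reasoned that the nitro group would pull density out of the double bond and make C1 the electrophilic site. It reasoned that N3 would be the nucleophilic end of the dipole and N5 the weaker one. It expected N3-C1 at the transition state to be close to a typical forming carbon-nitrogen bond. The forecaster expected N5-C7 to be considerably longer because C7 would stabilise the developing negative charge and would bear both the methyl and the nitro group.

And the height of the climb? The forecaster reasoned that a reactive dipole with small frontier gaps and a strongly activated alkene would keep the barrier down. It reasoned that the trifluoroacetyl group on N3 and the two groups on C7 would work against that. Where on the path should the saddle point stand? The forecaster reasoned that the step would release much energy because two new bonds would form. It concluded that the transition state should stand early.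

Each of these claims now needs its number. Before any energy can be read, its terms must be fixed: what follows is electronic energy at PBE0-D3(BJ)/def2-TZVP on geometries from B3LYP-D3(BJ)/def2-SVP in the gas phase wherever nothing else is named, with each barrier counted from the separated molecules. This step's numbers are for its exo transition state. How much does the whole step give back? The calculation puts it at a -40.6 kcal/mol reaction energy in electronic energy between the separate, relaxed molecules of the two sides at PBE0-D3(BJ)/def2-TZVP//B3LYP-D3(BJ)/def2-SVP in the gas phase.

Now the climb itself, and a sceptic will want it from more than one functional. With the saddle point and the minima on both sides kept as optimised at B3LYP-D3(BJ)/def2-SVP, the barrier in electronic energy above the separated molecules in the gas phase comes to 8.6 kcal/mol at B3LYP-D3(BJ)/def2-TZVP, 6.7 kcal/mol at M06-2X/6-311+G(d,p), 10.9 kcal/mol at ωB97X-D/def2-TZVP and 6.6 kcal/mol at PBE0-D3(BJ)/def2-TZVP. The blind forecast of 12.0 kcal/mol for the barrier in electronic energy above the separated molecules at PBE0-D3(BJ)/def2-TZVP//B3LYP-D3(BJ)/def2-SVP in the gas phase was 5.4 kcal/mol too high.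

What about the frontier orbitals of the two partners? The gap from the HOMO of partner B to the LUMO of partner A at B3LYP-D3(BJ)/def2-SVP, 5.3 eV, is larger than the gap from the HOMO of partner A to the LUMO of partner B at B3LYP-D3(BJ)/def2-SVP, 4.7 eV.

Next comes the saddle point, and the first thing to check is that it is a single barrier between the two sides. The path runs in one stage, and the saddle point carries a single imaginary frequency of 372i cm-1. How long is the new bond at C7 there? The optimised structure has an N5-C7 distance of 2.31 Å at the transition state. The forecast of 2.50 Å for N5-C7 was 0.19 Å too long. The methylene end needs the same check, and there the structure has an N3-C1 distance of 1.94 Å. The forecast of 2.05 Å for N3-C1 was 0.11 Å too long, which counts as a hit. For scale, the closed ring has an N5-C7 distance of 1.44 Å at the product end of the path and an N3-C1 distance of 1.46 Å.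

What does the motion across the saddle point do with these two bonds? N5-C7 makes up 28% of the stretching of the two forming bonds in the imaginary mode, and N3-C1 makes up 72% of the stretching of the two forming bonds in the imaginary mode.

Distances say nothing directly about electrons, so the electrons come next. The charges are IAO charges and the bond orders are of Wiberg's kind, in the IAO basis, at B3LYP-D3(BJ)/def2-SVP. The saddle point carries a bond order of 0.28 for N5-C7 at the transition state and a bond order of 0.48 for N3-C1. Beside them stand a bond order of 1.43 for N5-N8 and a bond order of 1.38 for C7-C1. How much charge crosses between the partners? Partner A has given up 0.07 e of charge at the transition state, and partner B has taken up 0.07 e of charge at the transition state.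

One question remains, and it concerns the position of the saddle point on the path. N5-C7 has covered 27% of the way to its product bond order at the transition state, and N3-C1 has covered 49% of the way to its product bond order. The two forming bonds have made 38% of their change in bond order on average. The blind forecast that the transition state would be early holds: the transition state is early.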